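`C[C:3](C)=[S+:8][O-:1].CC(C)(C)C[C:5]#[CH:6]>>CC(C)(C)C[C:5]1=[CH:6][O:1][S:8][C:3]1(C)C`

`C[C:3](C)=[S+:8][O-:1].CN(C)C(=O)C[C:5]#[CH:6]>>CN(C)C(=O)C[C:5]1=[CH:6][O:1][S:8][C:3]1(C)C`

The two reactions drawn here belong to one class: read from left to right, each is a 1,3-dipolar cycloaddition of a sulfine (a thiocarbonyl oxide) to an alkyne.

Both reactions share the sulfine and the reacting part of the alkyne. In the sulfine, C3 carries two methyl groups and is double-bonded to S8, which carries O1; S8 has a formal positive charge and O1 a formal negative one. The alkyne is terminal: C6 bears a hydrogen atom, and C5, triply bonded to it, bears a methylene carbon. Two bonds form, C3-C5 and O1-C6, and none breaks as drawn. C3-S8 drops to a single bond, and C5-C6 drops to a double bond. The one group that is changed hangs on that methylene carbon. In the tert-butyl member it is a tert-butyl group, joined through its quaternary carbon; in the dimethylcarbamoyl member it is a dimethylcarbamoyl group, joined through its carbonyl carbon, which carries the dimethylamino nitrogen. In each case the group stands neither on an atom that gains a bond nor next to one: the methylene carbon lies between it and C5. Each product is a neutral five-membered ring of C5, C6, O1, S8 and C3, with the two methyl groups on C3, the hydrogen atom on C6 and the methylene carbon, with its group, on C5.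

The two barriers have one kind of zero: the separated molecules; the geometries come from the gas phase for both media; a gap is called only where it is larger than 1.0 kcal/mol; all barriers here are electronic energies from one level, B3LYP-D3(BJ)/def2-SVP.

In the gas phase, the tert-butyl member has a barrier of 15.9 kcal/mol and the dimethylcarbamoyl member one of 13.0 kcal/mol; the gap is 2.9 kcal/mol, and the lower barrier is the dimethylcarbamoyl member's.

For the tert-butyl member the barrier in a conductor-like polarizable continuum model of toluene is 17.7 kcal/mol, for the dimethylcarbamoyl member it is 15.5 kcal/mol; between the two lies a gap of 2.2 kcal/mol, the dimethylcarbamoyl member being the lower.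

Going from the gas phase to the conductor-like model of toluene, the barrier of the tert-butyl member moves by +1.8 kcal/mol, that of the dimethylcarbamoyl member by +2.5 kcal/mol; with its sign, as the dimethylcarbamoyl member's barrier less the tert-butyl member's, the gap reads -2.9 kcal/mol and then -2.2 kcal/mol: a move of 0.7 kcal/mol.

Taking the counted pairs of the class together, 562 pairs of 457 reactions, by size, the median move is 1.6 kcal/mol for a barrier and 0.2 kcal/mol for a gap, and eight gaps of ten move by 0.5 kcal/mol or less; the order that is called in the gas phase, in 276 pairs, stands in the conductor-like model of toluene in 243, is turned round in none and is too close to call in 33; this pair is one of those counted.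

When a further pair of the class is taken up, the gap in the conductor-like model of toluene is usually found within 0.5 kcal/mol of the gap in the gas phase; the barriers themselves move at least twice as far: 1.6 kcal/mol in the median against 0.2 kcal/mol; none of these numbers says how accurate the continuum model is.

Here the gap moves by 0.7 kcal/mol and so lies beyond the 0.5 kcal/mol that eight of ten keep; and the order stands: the lower barrier is the dimethylcarbamoyl member's in the gas phase and in the conductor-like model of toluene.

How often such an estimate holds was counted on some computed cases of the class; for further cases it may hold less often.

Oxidised sulfur needs a larger basis than def2-SVP. The gas-phase barriers are better taken from ωB97M-V/def2-TZVP, which on the same geometries gives 25.8 kcal/mol for the tert-butyl member and 24.2 kcal/mol for the dimethylcarbamoyl member. In toluene, by the same solvent shifts as above, they become 27.6 kcal/mol for the tert-butyl member and 26.7 kcal/mol for the dimethylcarbamoyl member, so there the two barriers are too close to rank.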